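In `O=[C:8]=[C:1](Cl)Cl` two chlorines sit on C1, and the next atom along, C8, carries the oxygen. In `N#C[C:4]#[CH:6]` the cyano group sits on C4, and its neighbour C6 carries a single hydrogen. C1 and C8 are the two carbons of the double bond that reacts, and C4 and C6 are the two carbons of the triple bond. That gives the triple bond a substituted carbon, C4, and an unsubstituted carbon, C6. Its partner offers a carbonyl carbon, C8, and a carbon with the two chlorines, C1.

Each end of one molecule has to find an end of the other, and there are two ways to pair them. The unsubstituted carbon to carbonyl carbon path is drawn `O=[C:8]=[C:1](Cl)Cl.N#C[C:4]#[CH:6]>>N#C[C:4]1=[CH:6][C:8](=O)[C:1]1(Cl)Cl`: C8-C6 forms and C1-C4 forms. The substituted carbon to carbonyl carbon path is drawn `O=[C:8]=[C:1](Cl)Cl.N#C[C:4]#[CH:6]>>N#C[C:4]1=[CH:6][C:1](Cl)(Cl)[C:8]1=O`: C8-C4 forms and C1-C6 forms. Each of the two products as drawn, `N#C[C:4]1=[CH:6][C:8](=O)[C:1]1(Cl)Cl` and `N#C[C:4]1=[CH:6][C:1](Cl)(Cl)[C:8]1=O`, holds a four-membered ring. They are isomers, and anyone planning a synthesis has to tell them apart. In both, C1-C8 drops to a single bond, C4-C6 drops to a double bond, the oxygen stays on C8, the chlorines stay on C1 and the cyano group stays on C4. The difference lies in the neighbours: in the one ring C4 is bonded to C1, and in the other C4 is bonded to C8.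

Three things are open from here. How far have the new bonds come at each transition state? Of the two bonds on each path, which has come further? And how high is each barrier?

For what follows, charges are IAO charges and bond orders are Wiberg bond orders in the IAO basis, at B3LYP-D3(BJ)/def2-SVP. Take the pairing that joins C6 to C8. The two forming bonds have made 26% of their change in bond order on average at the transition state of the unsubstituted carbon to carbonyl carbon path, and at the transition state of the unsubstituted carbon to carbonyl carbon path, C8-C6 is further along than C1-C4. Now the pairing that joins C4 to C8. The two forming bonds have made 34% of their change in bond order on average at the transition state of the substituted carbon to carbonyl carbon path, and at the transition state of the substituted carbon to carbonyl carbon path, C8-C4 is further along than C1-C6. As for the position along the reaction, the transition state is early in both paths.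

Next comes the height of the two transition states. Here the level is ωB97M-V/def2-TZVP//B3LYP-D3(BJ)/def2-SVP in the gas phase, energies are told in electronic energy and a barrier is measured from the separated molecules, save where something else is named. Set side by side, from the unsubstituted carbon to carbonyl carbon path to the substituted carbon to carbonyl carbon path the barrier in electronic energy above the separated molecules at ωB97M-V/def2-TZVP//B3LYP-D3(BJ)/def2-SVP in the gas phase goes up by 4.3 kcal/mol, from 24.4 kcal/mol to 28.7 kcal/mol. The unsubstituted carbon to carbonyl carbon path is favoured over the substituted carbon to carbonyl carbon path, of the paths computed.

What differs between the two transition states? A chemist drawing these rings wants to know how evenly the two new bonds are being made on each path. The synchronicity at the transition state of the substituted carbon to carbonyl carbon path, 0.52, is larger than that at the transition state of the unsubstituted carbon to carbonyl carbon path, 0.40.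

What charge do the two carbons of the triple bond carry along the way? The calculation shows C6 with a charge of -0.11 e at the transition state of the unsubstituted carbon to carbonyl carbon path beside C4 with a charge of 0.01 e. The rival pairing shows C6 with a charge of -0.05 e at the transition state of the substituted carbon to carbonyl carbon path beside C4 with a charge of -0.03 e. For the two atoms of the partner, the two paths are about the same in the charge on C1 and the charge on C8, all at the transition state.

And the products themselves? The reaction energy in electronic energy between the separate, relaxed molecules of the two sides at ωB97M-V/def2-TZVP//B3LYP-D3(BJ)/def2-SVP in the gas phase on the unsubstituted carbon to carbonyl carbon path, -51.7 kcal/mol, and that on the substituted carbon to carbonyl carbon path, -51.8 kcal/mol, are about the same.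

One further look at the two barriers remains: the barrier in electronic energy above the separated molecules at B3LYP-D3(BJ)/def2-SVP in the gas phase on the substituted carbon to carbonyl carbon path, 22.7 kcal/mol, is higher than that on the unsubstituted carbon to carbonyl carbon path, 15.5 kcal/mol.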